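Student: How close can someone get to the barrier and the saddle-point geometry of this carbon monoxide loss by looking at the structures alone?

Let us take one case and go through it item by item. The forecaster could see the reactant `[H]/N=[C:6](\C)[C:9](=[O:2])[N:1](C)O`, the two products `[O+:2]#[C-:9]` and `[H]/N=[C:6](\C)[N:1](C)O`, and the bonds that change. It saw no energy, no length and no bond order from any calculation.

Read the drawings yourself to begin with. In the reactant the carbonyl carbon C9 sits between the imine carbon C6 and the nitrogen N1, which bears a methyl group and a hydroxy group. In the products C9 and O2 are a molecule of their own, and N1 is bonded to C6. So C9-C6 breaks, N1-C9 breaks, and N1-C6 forms. The three reacting atoms C6, C9 and N1 make a ring of three atoms at the transition state.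

Now the reasoning from the structures. The forecaster reasoned that two sigma bonds must be loosened and that the amide loses its conjugation, so it expected a very high barrier. It also thought that some features would help. The lone pair on N1 could attack C6, in the forecaster's view, and C6 could accept density and hand it on to the imine nitrogen. The forecaster thought that the hydroxy group on N1 would weaken the amide conjugation and make the nitrogen a better nucleophile. Weighing these against each other, the forecaster guessed its barrier.

For the geometry, the forecaster pictured the carbonyl unit sliding outward with N1 bridging. It expected N1-C9 to be substantially stretched, since the lone pair of the departing carbon monoxide should develop from one of the breaking bonds. It expected N1-C6 to have closed from a nonbonded distance to the same length as N1-C9. With both nitrogen bonds partial and about equally long, the forecaster judged that the transition state would be central.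

Bond orders (Wiberg, IAO basis) and IAO charges are ours, at B3LYP-D3(BJ)/def2-SVP on the geometries of the RGD1 data set. The saddle point and the energies are that set's own: electronic energies at B3LYP-D3/TZVP in the gas phase, each side as the set optimised it, each molecule on its own. The set assigned the saddle point to this reaction with a trained classifier, and it reports no path followed from it at a DFT level.

Begin with the new bond. The optimised saddle point has an N1-C6 distance of 1.84 Å at the transition state, with an N1-C6 bond order of 0.49. On this length, the forecast of 1.90 Å for N1-C6 came out 0.06 Å too long, which counts as a hit.

Next comes the bond from nitrogen to the carbonyl carbon. In the same structure we find an N1-C9 distance of 1.50 Å, with an N1-C9 bond order of 0.93. The forecast of 1.90 Å for N1-C9 came out 0.40 Å too long.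

The third side of the ring is C9-C6, for which the calculation gives a C9-C6 distance of 1.94 Å. Setting the two breaking bonds side by side, the bond order of C9-C6 at the transition state, 0.42, is smaller than that of N1-C9, 0.93, and at the transition state, C9-C6 is further along than N1-C9.

How far has each bond come? In shares of the change, N1-C6 stands at 43% of its change in bond order at the transition state, C9-C6 stands at 56% of its change in bond order, and N1-C9 stands at 27% of its change in bond order. As a mean, on average the three forming and breaking bonds stand at 42% of their change in bond order. Regarding the look of the saddle point, the blind forecast that the transition state would be central holds: the saddle point is central.

That leaves the energies. Between the reactant and the two products lies a reaction energy that comes to 11.4 kcal/mol. For the way back the data set has a reverse barrier of 63.4 kcal/mol above the separate products. In the forward direction the step has a 74.8 kcal/mol barrier above the reactant. As for that height, the blind forecast of 75.0 kcal/mol for the barrier came out 0.2 kcal/mol too high, which counts as a hit.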